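The 3-methoxyphenyl member: `COc1cccc([C:8]2=[C:9](C)[CH2:3][S:6](=O)(=O)[CH2:7]2)c1>>COc1cccc([C:8]([C:9](C)=[CH2:3])=[CH2:7])c1.O=[S:6]=O`. The methoxy member: `CO[C:8]1=[C:9](C)[CH2:3][S:6](=O)(=O)[CH2:7]1>>CO[C:8]([C:9](C)=[CH2:3])=[CH2:7].O=[S:6]=O`. Each of the two reactions drawn here, read from left to right, is a cheletropic loss of sulfur dioxide from a 3-sulfolene to a diene.

Common to both reactions is a five-membered ring built from C8, C9, C3, S6 and C7, in that order, and closed by a bond from C7 back to C8. C8 and C9 share the ring's double bond, C9 bears a methyl group, and C3 and C7 are methylene carbons. Each of these two methylene carbons is bonded to S6, which carries two doubly bonded oxygens. The drawn change is the same in both members. C3-S6 breaks and C7-S6 breaks, and no bond appears between atoms that were not already bonded. C3-C9 rises to a double bond, C8-C7 rises to a double bond, and C9-C8 drops to a single bond. The one group that differs stands on C8. In the 3-methoxyphenyl member it is a benzene ring joined to C8 through one ring carbon, with a methoxy group meta to that link. In the methoxy member it is a methoxy group whose oxygen is bonded directly to C8. C8 keeps its three neighbours, and one of them is C7, an atom that loses its bond to S6. Each reaction gives sulfur dioxide and an open-chain diene whose four-carbon backbone runs C3, C9, C8, C7, with the methyl group on C9 and the varied group on C8.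

For either member a barrier is the height above the reactant at its lowest located minimum; electronic energy and the level B3LYP-D3(BJ)/def2-SVP apply to every barrier here; one set of geometries, from the gas phase, serves both media; which barrier is the lower is said only for gaps over 1.0 kcal/mol. The barriers in the gas phase are 19.7 kcal/mol for the 3-methoxyphenyl member and 17.9 kcal/mol for the methoxy member; the gap is 1.8 kcal/mol, and the lower barrier is the methoxy member's. For the 3-methoxyphenyl member the barrier in a conductor-like polarizable continuum model of toluene is 21.2 kcal/mol, for the methoxy member it is 18.1 kcal/mol: the two lie 3.1 kcal/mol apart, and the methoxy member has the lower barrier. Going from the gas phase to the conductor-like model of toluene, the barrier of the 3-methoxyphenyl member moves by +1.5 kcal/mol, that of the methoxy member by +0.2 kcal/mol; the methoxy member's barrier less the 3-methoxyphenyl member's makes a gap of -1.8 kcal/mol before the change and of -3.1 kcal/mol after, a move of 1.3 kcal/mol. Over 397 counted pairs, made of 293 reactions of this class, by size, the median move is 0.6 kcal/mol for a barrier and 0.4 kcal/mol for a gap, and eight gaps of ten move by 0.8 kcal/mol or less; where the gap is called in the gas phase, in 225 pairs, the order holds in the conductor-like model of toluene in 197, turns in none and is too close to call in 28; this pair is among those counted. With a further pair of the class in view, the gap in the gas phase carries over to the conductor-like model of toluene as it is, within 0.8 kcal/mol in eight cases of ten; a barrier by itself moves by 0.6 kcal/mol in the median, more than a gap (0.4 kcal/mol) but less than twice as far; the 0.8 kcal/mol comes from the spread of the gaps' moves and says nothing of the error of the continuum model. The gap of this pair moves by 1.3 kcal/mol, which lies beyond the 0.8 kcal/mol that covers eight cases of ten; and the order stands: the lower barrier is the methoxy member's in the gas phase and in the conductor-like model of toluene.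

How often such an estimate holds was counted on some computed cases of the class; for further cases it may hold less often.

On the same geometries the more reliable ωB97M-V/def2-TZVP gives gas-phase barriers of 34.4 kcal/mol for the 3-methoxyphenyl member and 31.4 kcal/mol for the methoxy member.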